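`FC(F)(F)[C:6]#[N+:2][O-:4].CC[C:8](C)=[S:9]>>CC[C@:8]1(C)[O:4][N:2]=[C:6](C(F)(F)F)[S:9]1`

`[CH:6]#[N+:2][O-:4].CC[C:8](C)=[S:9]>>CC[C@@:8]1(C)[O:4][N:2]=[CH:6][S:9]1`

Taken from left to right as drawn, the one reaction is a 1,3-dipolar cycloaddition of a nitrile oxide to a thiocarbonyl group and so is the other.

The trifluoromethyl member and the hydrogen member share one partner on the left-hand side: the same thiocarbonyl compound, with an ethyl and a methyl group on C8 and a double bond between C8 and S9. Beside it stands a nitrile oxide, a chain of C6, N2 and O4, with a triple bond between C6 and N2, a positive charge on N2 and a negative charge on O4. The right-hand side of each reaction holds one neutral molecule, a five-membered ring that runs O4, N2, C6, S9, C8 and back to O4. Two new bonds close that ring: C6-S9 and O4-C8. The C6-N2 triple bond drops to a double bond, and S9-C8 drops to a single bond. The one group that is changed sits on C6: a trifluoromethyl group in the trifluoromethyl member, a hydrogen atom in the hydrogen member. C6 is itself an atom whose bonds change. The group stands directly on it on both sides of each reaction, in the nitrile oxide on the left and on the ring on the right.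

Both reaction energies are defined alike: the difference between the separate, relaxed molecules of the two sides, with the left-hand side subtracted; the four reaction energies are electronic energies, computed at B3LYP-D3(BJ)/def2-SVP; a difference of 1.0 kcal/mol or less is too close to call; above that, the lower reaction energy is the more negative or less positive one; reactants and products keep their gas-phase structures, and the solvent model is applied to these in a single-point calculation.

In the gas phase the reaction energy of the trifluoromethyl member is -46.1 kcal/mol and that of the hydrogen member -42.2 kcal/mol; the difference comes to 3.9 kcal/mol, and the lower value belongs to the trifluoromethyl member.

The reaction energies in a conductor-like polarizable continuum model of toluene are -45.4 kcal/mol (the trifluoromethyl member) and -41.0 kcal/mol (the hydrogen member); the trifluoromethyl member's reaction energy is the lower of the two, by 4.4 kcal/mol.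

The difference, the hydrogen member's reaction energy less the trifluoromethyl member's, is itself a reaction energy: that of a formal exchange, the hydrogen member's reaction run forwards and the trifluoromethyl member's run backwards.

From the gas phase to the conductor-like model of toluene, +0.7 kcal/mol is the shift of the trifluoromethyl member's reaction energy and +1.2 kcal/mol that of the hydrogen member's; the difference between the two changes by 0.5 kcal/mol, from +3.9 kcal/mol to +4.4 kcal/mol.

For 83 pairs from 59 reactions of the class, 0.1 kcal/mol is the median size of a difference's change, 1.0 kcal/mol that of a reaction energy's shift; in eight pairs out of ten the change is 0.5 kcal/mol or less; 55 pairs can be ranked in the gas phase, and in the conductor-like model of toluene the ranking is unchanged in 53, reversed in none and lost, as too close, in 2; this pair is part of that count.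

On a further pair from this class, no correction is applied: the difference in the gas phase is taken over in the conductor-like model of toluene, and eight times out of ten that misses by 0.5 kcal/mol or less; the lower member stays the lower in 53 of 55 pairs that can be ranked; one reaction energy alone shifts by 1.0 kcal/mol in the median, at least double the 0.1 kcal/mol of a difference; the 0.5 kcal/mol reflects how the differences scatter, not how accurate the continuum model is.

Held against that rule, this pair's difference changes by 0.5 kcal/mol, within the rule's 0.5 kcal/mol; the ranking is the same both times: the trifluoromethyl member lies lower in the gas phase and in the conductor-like model of toluene.

How often such an estimate holds was counted on some computed cases of the class; for further cases it may hold less often.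

On the same geometries the more reliable ωB97M-V/def2-TZVP gives gas-phase reaction energies of -53.6 kcal/mol for the trifluoromethyl member and -48.3 kcal/mol for the hydrogen member.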